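`C[S@:9]([CH2:1][C:4](C=O)=[CH2:6])=[O:8]>>C[S:9][O:8][CH2:6][C:4](C=O)=[CH2:1]`

`C[S@@:9]([CH2:1][C:4](Br)=[CH2:6])=[O:8]>>C[S:9][O:8][CH2:6][C:4](Br)=[CH2:1]`

Read from left to right, both reactions drawn here are of one class: each is a [2,3]-sigmatropic rearrangement of an allylic sulfoxide or selenoxide (the Mislow-Evans type).

What stays the same in both reactions is the working part: a methyl sulfoxide whose sulfur, S9, carries the oxygen O8 and a three-carbon allyl chain, attached through C1, running on to C4 and ending at C6, with a double bond between C4 and C6. In the formyl member and the bromo member alike, C6-O8 forms and C1-S9 breaks, in a ring of five reacting atoms at the transition state. C4-C1 rises to a double bond, while C6-C4 and S9-O8 each drop to a single bond. One group changes: the formyl member has a formyl group on C4, the bromo member a bromine atom there. C4 takes part in neither the new bond nor the broken one; it stands right next to C1 and C6, the carbons that do. Each product is an open chain: the methyl group on S9, then O8, C6 and C4 with its group, and a methylene end at C1.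

The geometries come from B3LYP-D3(BJ)/def2-SVP for both levels; electronic energy and the gas phase apply to every barrier here; the zero of both barriers is the reactant at its lowest located minimum; two barriers that lie 1.0 kcal/mol or less apart count as too close to call.

The formyl member comes to a barrier of 23.5 kcal/mol at M06-2X/def2-TZVP, the bromo member to one of 26.0 kcal/mol; between the two lies a gap of 2.5 kcal/mol, the formyl member being the lower.

The formyl member's barrier stands at 24.2 kcal/mol and the bromo member's at 26.6 kcal/mol at ωB97M-V/def2-TZVP: the formyl member has the lower barrier, by 2.4 kcal/mol.

The formyl member's barrier moves by +0.7 kcal/mol from M06-2X/def2-TZVP to ωB97M-V/def2-TZVP, the bromo member's by +0.6 kcal/mol; with its sign, as the bromo member's barrier less the formyl member's, the gap reads +2.5 kcal/mol and then +2.4 kcal/mol: a move of 0.1 kcal/mol.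

Among 131 counted pairs that 119 reactions of the class form, the median size of a barrier's move is 0.6 kcal/mol, that of a gap's move 0.2 kcal/mol; 0.4 kcal/mol or less is the move of eight gaps in ten; of the 78 pairs with a called gap at M06-2X/def2-TZVP the order is the same at ωB97M-V/def2-TZVP for 75, the other way round for none and too close to call for 3; the class's count takes in this pair too.

For a further pair of this class, the gap at M06-2X/def2-TZVP stands for the gap at ωB97M-V/def2-TZVP, give or take 0.4 kcal/mol in eight cases of ten; against a gap's 0.2 kcal/mol, a barrier's own median move is 0.6 kcal/mol: twice as much or more; how true either level is lies outside these numbers.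

The gap of this pair moves by 0.1 kcal/mol, which lies within the 0.4 kcal/mol that covers eight cases of ten; and the order stands: the lower barrier is the formyl member's at M06-2X/def2-TZVP and at ωB97M-V/def2-TZVP.

How often such an estimate holds was counted on some computed cases of the class; for further cases it may hold less often.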